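`[CuH:3]<-1(<-[CH:4](=[CH2:1]1)COC(C1[C@H](c2ccc(cc2)[N+]([O-])=O)NC(=O)NC=1C)=O)<-[C]1N(C=CN1c1c(C)cc(cc1C)C)c1c(C)cc(C)cc1C`

The ester group, the nitrogen-containing ring that carries a nitrophenyl group, and the ligand held on Cu3 through a carbon atom all pass through this step untouched, and the action stays at the allyl end of the ester, where Cu3, H3, C1 and C4 meet. The step, taken as a whole, reads `[CuH:3]<-1(<-[CH:4](=[CH2:1]1)COC(C1[C@H](c2ccc(cc2)[N+]([O-])=O)NC(=O)NC=1C)=O)<-[C]1N(C=CN1c1c(C)cc(cc1C)C)c1c(C)cc(C)cc1C>>[Cu:3]([CH2:1][CH2:4]COC(=O)C1[C@@H](NC(=O)NC=1C)c1ccc([N+](=O)[O-])cc1)<-[C]1N(C=CN1c1c(C)cc(cc1C)C)c1c(C)cc(cc1C)C`. As drawn, the step is an insertion of an alkene into a copper-hydrogen bond that leaves copper on the end carbon. The ligands on Cu3 at the start include a dimesityl imidazolylidene carbene. Beside that ligand, Cu3 carries H3 as a hydride and grips C1 and C4 together in a side-on hold on the alkene of the allyl group. A neural network potential named OrbMol v2 gave the energies and structures; the potential was trained to reproduce ωB97M-V/def2-TZVPD, and geometries and energies carry a correction from a small network, which learned at that level from related steps but from none that leave copper on the end carbon. 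

Now to the atoms that move. As the drawing has it, C4-H3 forms while Cu3-H3 and Cu3-C4 break. Cu3-C1 persists on each side of the step and becomes the tie between the metal and the ester chain in the final form, while C4 takes on H3 and turns into a methylene link within that chain.

The drawing leaves several matters open, and each deserves its own question. Which carbon of the alkene receives H3? The drawing fixed the direction of addition, the calculation did not find it, and the direction with Cu3 on C4 is not part of this account. Might another group of the molecule accept the hydride first? Whether the hydride would take another group of the molecule first was not examined. What spin does the complex carry? The complex was computed as a singlet throughout. How does this step stand within the cycle? This is a single step of the cycle, from a complex treated as formed.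

The geometry then tells how the atoms travel along the path. What happens to the alkene itself on the way up? C4-C1 goes from 1.38 Å in the starting form to 1.45 Å at the top of the barrier. How does the metal hold on to the atoms that leave it? Cu3-H3 is 1.57 Å in the starting form and 1.61 Å at the top of the barrier. Cu3-C4 goes from 2.04 Å in the starting form to 2.03 Å at the top of the barrier. Where does the new link stand at the saddle? At the top of the barrier C4-H3 measures 1.60 Å. Bond lengths at the end are left out, as too few were checked.

Last come the energies. Energies are gas-phase electronic energy, counted from the starting minimum. From that zero the complex makes a climb of 14.8 kcal/mol to the saddle point. A single starting conformer lies behind the barrier. Past the saddle, the step ends 17.4 kcal/mol below its start. The electronic energies include no zero-point energy, while a hydrogen moves in this step.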